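`FC(F)(F)[C:9](=[NH:2])[O:7][CH2:3]/[CH:1]=[CH:8]\c1ccc(Br)cc1`

Look at N2-C8, which has to form, and O7-C3, which has to break, in this reaction: `FC(F)(F)[C:9](=[NH:2])[O:7][CH2:3]/[CH:1]=[CH:8]\c1ccc(Br)cc1>>FC(F)(F)[C:9]([NH:2][C@@H:8](c1ccc(Br)cc1)[CH:1]=[CH2:3])=[O:7]`. As drawn, from left to right, this step is a [3,3]-sigmatropic rearrangement of an allylic imidate to an amide (the Overman type).

What do you have on the left? C9 carries the trifluoromethyl group and holds a double bond to N2 and a single bond to O7, and N2 bears one hydrogen. O7 is bonded to the methylene carbon C3, and C3 is bonded to C1. C1 holds a double bond to C8, drawn cis, with C3 and the para-bromophenyl ring on the same side of it. C8 bears one hydrogen and that ring. Where are the two reacting ends? Trace the chain N2, C9, O7, C3, C1, C8 and you count six atoms, with N2 at one end and C8 at the other. In the calculation, these reacting atoms form a ring of six atoms at the saddle point, and that ring is a chair.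

Which other bonds have to change? C9-O7 rises to a double bond and N2-C9 drops to a single bond. C3-C1 rises to a double bond and C1-C8 drops to a single bond. What is new in the product? O7 is the carbonyl oxygen of an amide at C9, C8 is a stereocentre bearing the amide nitrogen N2, and C3 is a terminal methylene end.

The two barriers told here count from the reactant at its lowest located minimum; in this class one molecule passes through the saddle point; all at B3LYP-D3(BJ)/def2-SVP in the gas phase, the geometries and harmonic frequencies too. Zero-point energy is what a molecule's vibrations keep at absolute zero; a barrier takes in its change from starting point to saddle point. This step's barrier: 33.5 kcal/mol in electronic energy, 31.7 kcal/mol with zero-point energy; the correction is -1.8 kcal/mol. Counted over 226 of the class's steps, the correction has a median of -1.2 kcal/mol; the middle four fifths reach from -1.7 kcal/mol to -0.9 kcal/mol; the step told here lies under that range. With only the electronic barrier of a further step in hand: take off 1.2 kcal/mol, keep 0.5 kcal/mol as margin; at least four of five counted steps lay inside. Tried on this step: 33.5 kcal/mol with 1.2 kcal/mol taken off comes to 32.3 kcal/mol; the calculation gives 31.7 kcal/mol: 0.6 kcal/mol off, outside the margin.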